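`FC(F)(F)[C:1]([O:6][C@@H:4](c1ccccc1Cl)[CH:3]=[CH2:7])=[NH:5]`

Start with what hangs on the reacting atoms. C1 carries the trifluoromethyl group, is singly bonded to O6, and shares a double bond with N5, which bears one hydrogen. C4 carries the aryl ring, with its chlorine on the ring carbon next to the point of attachment, and it is bonded to O6 and to C3. C3 and C7 share a double bond, and C7 is a methylene end.

The step as drawn is `FC(F)(F)[C:1]([O:6][C@@H:4](c1ccccc1Cl)[CH:3]=[CH2:7])=[NH:5]>>FC(F)(F)[C:1](=[O:6])[NH:5][CH2:7]/[CH:3]=[CH:4]/c1ccccc1Cl`.

The step drawn here, read from left to right, is a [3,3]-sigmatropic rearrangement of an allylic imidate to an amide (the Overman type).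

N5-C7 forms and O6-C4 breaks. C1-O6 rises to a double bond, and so does C4-C3. N5-C1 drops to a single bond, and so does C3-C7. At the transition state the reacting atoms form a ring of six atoms, in a chair.

From the structures one would expect the aryl group on C4 to ease the loosening of the carbon-oxygen bond at that carbon. The forecaster reasoned that the electron-poor imidate should help too, and that the barrier should sit under that of unsubstituted analogues. The forecaster reasoned that trading the imidate for the amide should release energy, and that conjugation of the new double bond with the aryl ring should add to it.

Now for the numbers. The setting, unless another is named: electronic energy, ωB97M-V/def2-TZVP//B3LYP-D3(BJ)/def2-SVP, the gas phase, with a barrier measured from the reactant at its lowest located minimum.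

The calculation gives a barrier of 34.2 kcal/mol at ωB97M-V/def2-TZVP//B3LYP-D3(BJ)/def2-SVP in the gas phase, in electronic energy, above the reactant at its lowest located minimum. The blind forecast of 25.0 kcal/mol for the barrier in electronic energy above the reactant at its lowest located minimum at ωB97M-V/def2-TZVP//B3LYP-D3(BJ)/def2-SVP in the gas phase lies 9.2 kcal/mol under the calculated value.

A chemist planning a reaction will meet this saddle point under several other headings, so take them in turn. The next entry is a barrier of 33.0 kcal/mol at ωB97M-V/def2-TZVP//B3LYP-D3(BJ)/def2-SVP in the gas phase, in electronic energy with zero-point energy, above the reactant at its lowest located minimum.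

The enthalpy of activation is the heat content of the transition state minus that of the reactant, with zero-point and thermal energy counted in at constant pressure. Its value here is a barrier of 32.7 kcal/mol at ωB97M-V/def2-TZVP//B3LYP-D3(BJ)/def2-SVP in the gas phase, in enthalpy, above the reactant at its lowest located minimum.

Free energy brings a barrier of 33.0 kcal/mol at ωB97M-V/def2-TZVP//B3LYP-D3(BJ)/def2-SVP in the gas phase, in free energy (harmonic, 1 atm), above the reactant at its lowest located minimum. The other standard state brings a barrier of 33.0 kcal/mol at ωB97M-V/def2-TZVP//B3LYP-D3(BJ)/def2-SVP in the gas phase, in free energy (harmonic, 1 M), above the reactant at its lowest located minimum. A separate treatment of the low modes gives a barrier of 33.2 kcal/mol at ωB97M-V/def2-TZVP//B3LYP-D3(BJ)/def2-SVP in the gas phase, in free energy (low modes after Grimme, 1 atm), above the reactant at its lowest located minimum. Its partner in the other standard state is a barrier of 33.2 kcal/mol at ωB97M-V/def2-TZVP//B3LYP-D3(BJ)/def2-SVP in the gas phase, in free energy (low modes after Grimme, 1 M), above the reactant at its lowest located minimum.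

Where does the count begin? Everything up to this point starts from the reactant at its lowest located minimum. The path itself starts at a minimum of its own, and from there the calculation has a barrier of 26.4 kcal/mol at ωB97M-V/def2-TZVP//B3LYP-D3(BJ)/def2-SVP in the gas phase, in electronic energy, above the minimum at the reactant end of the path.

Now to where the step leads. The step ends in a -17.8 kcal/mol reaction energy at ωB97M-V/def2-TZVP//B3LYP-D3(BJ)/def2-SVP in the gas phase, in electronic energy, between the reactant and the product, each at its lowest located minimum. The blind forecast of -21.0 kcal/mol for the reaction energy in electronic energy between the reactant and the product, each at its lowest located minimum at ωB97M-V/def2-TZVP//B3LYP-D3(BJ)/def2-SVP in the gas phase lies 3.2 kcal/mol under the calculated value. The path shows a -25.8 kcal/mol reaction energy at ωB97M-V/def2-TZVP//B3LYP-D3(BJ)/def2-SVP in the gas phase, in electronic energy, between the minima at the two ends of the path. Beside it stands a -29.4 kcal/mol reaction energy at B3LYP-D3(BJ)/def2-SVP in the gas phase, in electronic energy, between the minima at the two ends of the path.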